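I start with the drawing of the substrate: `COC(=O)Oc1cccc[c:5]1[O:3][C:4](SC)=[S:1]`. It has a benzene ring with two oxygen substituents on neighbouring carbons. Ring carbon C5 carries O3, and O3 is joined to C4. Besides O3, C4 holds a methylthio group and a double bond to S1. The ring carbon next to C5 carries a methyl carbonate group.

Now the step as drawn: `COC(=O)Oc1cccc[c:5]1[O:3][C:4](SC)=[S:1]>>COC(=O)Oc1cccc[c:5]1[S:1][C:4](SC)=[O:3]`. On the right, the ring sits on S1, and C4 has become a carbonyl carbon that keeps its methylthio group. The methyl carbonate group is drawn alike on both sides. One bond forms, C5-S1, and one breaks, C5-O3. Meanwhile O3-C4 rises to a double bond and C4-S1 drops to a single bond.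

The step drawn here, read from left to right, is a 1,3 shift of an aryl group from oxygen to sulfur in O-aryl thiono compounds.

The saddle point and the minima on both sides were optimised at B3LYP-D3(BJ)/def2-SVP, and every other level here is a single point on those structures. That leaves three plain questions for anyone planning around this step. How high is the barrier? How much does the figure differ from one level to another? And where does the product lie against the reactant at each level?

Unless the sentence names something else, read every energy as electronic energy at B3LYP-D3(BJ)/def2-SVP in the gas phase and every barrier as measured from the reactant at its lowest located minimum.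

The shifts come first. In the calculation, with B3LYP-D3(BJ)/def2-SVP as the reference, M06-2X/6-311+G(d,p)//B3LYP-D3(BJ)/def2-SVP gives a barrier, counted from the reactant at its lowest located minimum, that is 3.3 kcal/mol higher, in electronic energy in the gas phase. For the other single-point level, with B3LYP-D3(BJ)/def2-SVP as the reference, PBE0-D3(BJ)/def2-SVP//B3LYP-D3(BJ)/def2-SVP moves the barrier, counted from the reactant at its lowest located minimum, by no more than 0.7 kcal/mol, in electronic energy in the gas phase: the two values count as about the same.

Now for the barriers themselves, beginning at the level of the geometry. The calculation arrives at a 42.5 kcal/mol barrier in electronic energy above the reactant at its lowest located minimum at B3LYP-D3(BJ)/def2-SVP in the gas phase. Next stands a 45.8 kcal/mol barrier in electronic energy above the reactant at its lowest located minimum at M06-2X/6-311+G(d,p)//B3LYP-D3(BJ)/def2-SVP in the gas phase. The third figure is a 43.2 kcal/mol barrier in electronic energy above the reactant at its lowest located minimum at PBE0-D3(BJ)/def2-SVP//B3LYP-D3(BJ)/def2-SVP in the gas phase.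

That leaves the two ends of the step, the reactant `COC(=O)Oc1ccccc1OC(=S)SC` and the product `COC(=O)Oc1ccccc1SC(=O)SC`. The computed figure at the level of the geometry is a -13.3 kcal/mol reaction energy in electronic energy between the reactant and the product, each at its lowest located minimum at B3LYP-D3(BJ)/def2-SVP in the gas phase. Beside it stands a -14.7 kcal/mol reaction energy in electronic energy between the reactant and the product, each at its lowest located minimum at M06-2X/6-311+G(d,p)//B3LYP-D3(BJ)/def2-SVP in the gas phase. The third entry is a -13.9 kcal/mol reaction energy in electronic energy between the reactant and the product, each at its lowest located minimum at PBE0-D3(BJ)/def2-SVP//B3LYP-D3(BJ)/def2-SVP in the gas phase.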